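How far along its path does the saddle point of this step lie, and where does that place the step among others of its class?

At the reactant end of the path, before any bond has started to change, the molecule is `COC(=O)OCC1(N(C)C)N=N1`. The step as drawn is `COC(=O)OC[C@:6]1([N:3](C)C)[N:9]=[N:7]1>>COC(=O)OC[C:6][N:3](C)C.[N:9]#[N:7]`. As drawn, from left to right, this step is a loss of dinitrogen from a diazirine to a carbene.

The step has a single reactant and two products. The reactant holds a three-membered ring of one carbon and two nitrogen atoms, with a double bond between the two nitrogens. In the labels, the ring carbon is C6 and the ring nitrogens are N9 and N7, and C6 is bonded to each of them. Neither N9 nor N7 carries a substituent. C6 has no hydrogen and carries two groups outside the ring. One is a dimethylamino group, bonded through its nitrogen N3, which bears two methyl groups. The other is a methylene carbon, and this methylene is bonded to an oxygen of a methyl carbonate: from the methylene the chain runs through that oxygen to the carbonyl carbon, which bears the carbonyl oxygen and a methoxy group. That chain stands on the methylene, next to C6, whereas N3 stands on C6 itself.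

Two bonds break in this step, C6-N9 and C6-N7, and both are bonds of the ring. No new bond forms between atoms that were apart in the reactant. The two nitrogens N9 and N7 leave as the molecule `[N:9]#[N:7]`, with N9-N7 drawn as a double bond in the reactant and as a triple bond in that product. The rest of the molecule stays in one piece as `COC(=O)OC[C:6][N:3](C)C`, in which C6 has two neighbours, N3 and the methylene carbon, where the reactant gave it four. C6-N3 is drawn as a single bond on both sides of the arrow. The methyl groups on N3, the methylene and the carbonate chain are drawn alike at both ends of the step.

Energies are electronic, at B3LYP-D3(BJ)/def2-SVP in the gas phase, counted from the minimum at the reactant end of the path; how far a bond has come means the share made of its change in Wiberg bond order between the path's two ends. 12.9 kcal/mol up to the saddle point, -21.3 kcal/mol from end to end of the path. At the saddle point C6-N9 measures 1.93 Å (bond order 0.52) and C6-N7 measures 1.66 Å (bond order 0.73). There the two breaking bonds have come 32% of their way on the mean; in its class, 58 steps computed alike, the median is 39% and eight of ten lie between 31% and 42%: this step lies at the lower edge of that span, within a point of its end. Of these steps the half with a reaction energy of +3.0 kcal/mol or under has its saddle points at a median of 35%, the other half at 41%: in this class the bonds have come less far at the saddle points of the steps with the lower reaction energies; this step is of the half with the lower reaction energies. Beside two other classes computed alike, from the most downhill on, each with its median reaction energy and the median of how far the bonds have come at its saddle points: 141 steps of the kind an addition of a singlet carbene to an alkyne (a cyclopropene forms): -64.2 kcal/mol, 26%; 470 steps of the kind a 1,3-dipolar cycloaddition of an azide to an alkene: -20.4 kcal/mol, 35%; this step's own class, 58 steps: +3.0 kcal/mol, 39%. Eight of ten or more of the steps of this step's class keep within 8 points of its median; allow for as much on a next step of the class; less far the lower that next step's reaction energy. At the more reliable ωB97M-V/def2-TZVP the median reaction energy for this step's class would be about -2 kcal/mol in place of +3.0 kcal/mol, so over half of the steps counted for it are downhill, not uphill.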